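Groups first, reading off `O=[C:8]1[C@H:7]2[CH:1]=[C:11](C(F)(F)F)[C@@H:3]([O:2]1)[C:6](c1ccccn1)=[CH:4]2>>O=[C:8]=[O:2].FC(F)(F)[c:11]1[cH:1][cH:7][cH:4][c:6](-c2ccccn2)[cH:3]1`: C3 has C11 on one side, carrying a trifluoromethyl group, and on the other side C6, carrying a pyridine ring joined through the carbon next to the ring nitrogen.

The step drawn here, read from left to right, is a retro-Diels-Alder loss of carbon dioxide from the bicyclic adduct of a 2-pyrone and an alkyne.

The reactant has two bridgeheads, C3 and C7, each with one hydrogen and each drawn as a stereocentre. Three two-atom bridges link them: C1 and C11, drawn double-bonded; C4 and C6, also drawn double-bonded; and the lactone unit of O2 and C8, where O2 is attached to C3, C8 is attached to C7, and C8 is the carbonyl carbon. C1 and C4 carry one hydrogen each.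

Two single bonds are lost: C7-C8 breaks and C3-O2 breaks. The lactone bridge leaves as one unit, and O2-C8 rises to a double bond, so C8 ends up with double bonds to two oxygens: that molecule is carbon dioxide. The other product is a biaryl, a benzene ring made of the six carbons of the two remaining bridges and the two bridgeheads, with its two substituents meta to each other. C1-C11 and C4-C6, drawn double in the reactant, are aromatic ring bonds in this product, and so are C7-C1, C7-C4, C11-C3 and C3-C6, drawn single in the reactant. C3 and C7 each have four bonded partners in the reactant and three in the product, and neither is a stereocentre any more. No two atoms unbonded in the reactant are bonded in the products.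

By reaction energy is meant the difference between the separate, relaxed molecules of the two sides; the two levels differ in how the energy is computed, not in the structures: the geometries are those of B3LYP-D3(BJ)/def2-SVP; the comparison is of electronic energies in the gas phase.

For this step the calculation gives a reaction energy of -45.3 kcal/mol at M06-2X/def2-TZVP and of -42.5 kcal/mol at ωB97M-V/def2-TZVP: a shift of +2.8 kcal/mol.

Within the class, over 367 counted steps, the median shift is +2.7 kcal/mol and eight of ten fall between +2.4 kcal/mol and +3.2 kcal/mol; this step is among those counted and lies inside that span.

As to a further step of the class, the estimate of the reaction energy at ωB97M-V/def2-TZVP is the value at M06-2X/def2-TZVP plus 2.7 kcal/mol; 0.5 kcal/mol is the margin, as far as that span reaches from the median; it is the shift's spread that the margin measures: how near either level comes to the true value is another matter.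

For this step the rule yields -45.3 kcal/mol plus 2.7 kcal/mol, that is -42.6 kcal/mol, where ωB97M-V/def2-TZVP gives -42.5 kcal/mol, a gap of 0.1 kcal/mol, inside the margin.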